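`O=[N:9][NH:4][CH2:7][CH3:1]`

Which bonds have to be made and broken? Look for C1-N9, C7-C1, N4-N9 and C7-N4 in `O=[N:9][NH:4][CH2:7][CH3:1]>>[NH:4]=[CH2:7].O=[N:9][CH3:1]`. The bonds that change in this step: a carbon-nitrogen bond forms, a carbon-carbon bond breaks, a nitrogen-nitrogen bond breaks and a carbon-nitrogen single bond becomes a double bond; the members of its class, steps that start from one molecule, drawn from a public data set and recomputed here, share this pattern. For the class it counts which bonds change and which of them share an atom, nothing else in the molecule; no member has more than 9 non-hydrogen atoms.

What is the starting molecule? It is a primary nitrosamine, one neutral molecule with no ring and no formal charge as drawn. Read along its chain: C1 is a methyl carbon bonded to C7; C7 is a methylene carbon bonded to N4; N4 bears one hydrogen and is bonded to N9; N9 is the nitroso nitrogen, with a double bond to an oxygen atom. Now put labels on the changes. C7-C1 breaks, which parts the methyl carbon from the methylene carbon. N4-N9 breaks, which parts the nitroso group from N4. C1-N9 forms, the new bond between the methyl carbon and the nitroso nitrogen, and C7-N4 rises to a double bond. What do the reacting atoms form at the saddle point? A ring of four atoms: C1, C7, N4 and N9. And what do you have at the end? Two molecules. One is methanimine, in which C7 bears two hydrogens and a double bond to N4, and N4 bears one hydrogen. The other is nitrosomethane, in which N9 bears the methyl carbon C1 and the oxygen.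

One level throughout, B3LYP-D3(BJ)/def2-SVP, geometries and harmonic frequencies included; 298.15 K, an ideal gas at 1 atm; in this class one molecule passes through the saddle point; each barrier is taken from the minimum at the reactant end of the path. To the electronic barrier are added the changes in zero-point energy and thermal enthalpy and the entropy term, which is minus the temperature times the change in entropy. This step's barrier goes from 85.4 kcal/mol in electronic energy to 81.7 kcal/mol in free energy: by -3.7 kcal/mol. One molecule keeps its translation and nearly all its rotation: the entropy term alone comes to -0.4 kcal/mol. In the 55 steps counted for this class the median correction is -2.7 kcal/mol, four in five from -4.3 kcal/mol to -1.0 kcal/mol; this step's correction lies inside that range. An estimate for a further step of the class: its electronic barrier with 2.7 kcal/mol taken off, give or take 1.7 kcal/mol; at least four counted steps in five bear that out. What the median correction gives here, 82.7 kcal/mol, misses the computed 81.7 kcal/mol by 1.0 kcal/mol: inside the margin.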